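`c1coc([C:2]2=[CH:7][CH:9]=[CH:3][C@H:5]2[SiH3:1])n1`

Begin with what sits where in the drawing. The reactant has a five-membered carbon ring, and an oxazole ring hangs from it through the carbon that lies between its oxygen and its nitrogen. In the carbon ring, C5 is the one saturated atom. It carries the silyl group, with silicon labelled Si1, and one hydrogen. Right beside it stands C2, which carries the oxazole ring. C2 is doubly bonded to C7, and C9 is doubly bonded to C3, while C7, C9 and C3 each carry one hydrogen. C5 is joined to both C2 and C3, which closes the ring. Here is the reaction as drawn: `c1coc([C:2]2=[CH:7][CH:9]=[CH:3][C@H:5]2[SiH3:1])n1>>c1coc([C@@:2]2([SiH3:1])[CH:5]=[CH:3][CH:9]=[CH:7]2)n1`.

As drawn, from left to right, this step is a [1,5]-sigmatropic shift of a silyl group around a cyclopentadiene ring.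

What changes between the two sides? Si1-C5 breaks and Si1-C2 forms. C5 keeps its hydrogen, and C2 now bears both the silyl group and the oxazole ring. In the ring, C5-C3 rises to a double bond and C7-C9 rises to a double bond. C2-C7 drops to a single bond and C9-C3 drops to a single bond. You will find none of the oxazole ring's own bonds on this list.

What can you reason from these drawings alone? The forecaster reasoned that the breaking bond and the forming bond were parts of a single pericyclic event. It expected them to change together. It also expected one continuous stage with a single saddle point. How high should that saddle stand, and where? The forecaster thought that the oxazole ring would lose its conjugation with the diene once its carbon became quaternary. It concluded that the product should lie uphill. It expected a late transition state displaced toward that product. The forecaster thought that the uphill step would raise the barrier, and it guessed a definite height for it.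

Now walk the path from the reactant end toward the product end. Two conventions cover all that comes. The level is B3LYP-D3(BJ)/def2-SVP in the gas phase and the energies are given in electronic energy, unless something else is named; a barrier is counted from the minimum at the reactant end of the path. The bond orders are of Wiberg's kind, in the IAO basis.

Keep your eye on one atom, Si1, and on the two ring carbons it touches. Start with silicon and its two neighbours, C5 and C2: at 2% of the stretch of the path in which the bonds change the electronic energy at B3LYP-D3(BJ)/def2-SVP in the gas phase is 3.5 kcal/mol above the minimum at the reactant end of the path, with Si1-C2 at 2.59 Å (bond order 0.06), Si1-C5 at 1.95 Å (0.76).

Now go to the top of the climb. Where does the transition state lie? The transition state lies at 56% of the stretch of the path in which the bonds change. For silicon and the same two ring carbons, at 56% of the stretch of the path in which the bonds change the electronic energy at B3LYP-D3(BJ)/def2-SVP in the gas phase is 18.0 kcal/mol above the minimum at the reactant end of the path, with Si1-C2 at 2.15 Å (bond order 0.42), Si1-C5 at 2.21 Å (0.38). The point at 56% of that stretch is not the path's end: its energy stands 8.7 kcal/mol above the minimum at the product end of the path. The calculation gives a reaction energy of 9.3 kcal/mol in electronic energy between the minima at the two ends of the path at B3LYP-D3(BJ)/def2-SVP in the gas phase.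

How high, then, is the climb you have just walked? The climb comes out as an 18.0 kcal/mol barrier in electronic energy above the minimum at the reactant end of the path at B3LYP-D3(BJ)/def2-SVP in the gas phase. Beside it stands a 15.0 kcal/mol barrier in electronic energy above the minimum at the reactant end of the path at ωB97M-V/def2-TZVP//B3LYP-D3(BJ)/def2-SVP in the gas phase. For the height of the saddle, the blind forecast of 18.0 kcal/mol for the barrier in electronic energy above the minimum at the reactant end of the path at B3LYP-D3(BJ)/def2-SVP in the gas phase is exactly the calculated value and counts as a hit.

Where does that saddle stand between the two ends? The blind forecast that the transition state would be late does not hold: judged by how far the bond changes have come, the transition state is central.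

How far along the stretch do the two silicon bonds reach the midpoint of their change? Si1-C2 reaches half of its change at 53% of the stretch of the path in which the bonds change. Si1-C5 reaches half of its change at 53% of that stretch. Now the sequence: the blind forecast that the two bonds would change together along the path is left without a verdict here.

One question remains, the shape of the whole path. The forecast that the path would run in one stage holds: along the path the bonds change in one stage.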